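`C/[CH:6]=[CH:9]/[CH2:4][CH2:3]/[CH:1]=[CH:8]/c1ccc(F)cc1`

A methyl group sits on C6 and a phenyl ring bearing fluorine in its para position sits on C8, and these two carbons are the outer ends of the two double bonds in the step as drawn: `C/[CH:6]=[CH:9]/[CH2:4][CH2:3]/[CH:1]=[CH:8]/c1ccc(F)cc1>>C[C@H:6]([CH:9]=[CH2:4])[C@@H:8](c1ccc(F)cc1)[CH:1]=[CH2:3]`. Between the double bonds lie the methylene carbons C4 and C3, joined to each other by a single bond. C6-C8 forms and C4-C3 breaks. C9-C4 rises to a double bond and C3-C1 rises to a double bond, while C6-C9 drops to a single bond and C1-C8 drops to a single bond. The step drawn here, read from left to right, is a Cope rearrangement.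

What shape do the reacting atoms take on the way across? The saddle point and the minima on both sides were optimised at B3LYP-D3(BJ)/def2-SVP. At the saddle point the reacting atoms form a ring of six atoms, arranged as a boat.

How high is the barrier on these structures? The level is B3LYP-D3(BJ)/def2-SVP in the gas phase, the energies are given in electronic energy and a barrier is counted from the reactant at its lowest located minimum, unless something else is named. The step has a barrier of 39.7 kcal/mol at B3LYP-D3(BJ)/def2-SVP in the gas phase, in electronic energy, above the reactant at its lowest located minimum.

What do other levels give as single points on the same structures? Keeping the functional and changing the basis set, the calculation arrives at a barrier of 38.7 kcal/mol at B3LYP-D3(BJ)/def2-TZVP//B3LYP-D3(BJ)/def2-SVP in the gas phase, in electronic energy, above the reactant at its lowest located minimum. Keeping the basis set and changing the functional, the step has a barrier of 48.7 kcal/mol at ωB97X-D/def2-SVP//B3LYP-D3(BJ)/def2-SVP in the gas phase, in electronic energy, above the reactant at its lowest located minimum.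

What separates the two minima of the step? The level of the optimisation assigns a reaction energy of 8.1 kcal/mol at B3LYP-D3(BJ)/def2-SVP in the gas phase, in electronic energy, between the reactant and the product, each at its lowest located minimum. The single point with the changed basis set yields a reaction energy of 7.4 kcal/mol at B3LYP-D3(BJ)/def2-TZVP//B3LYP-D3(BJ)/def2-SVP in the gas phase, in electronic energy, between the reactant and the product, each at its lowest located minimum. The single point with the changed functional yields a reaction energy of 6.7 kcal/mol at ωB97X-D/def2-SVP//B3LYP-D3(BJ)/def2-SVP in the gas phase, in electronic energy, between the reactant and the product, each at its lowest located minimum.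

How far does each single-point barrier stand from the value at the level of the optimisation? With B3LYP-D3(BJ)/def2-SVP as the reference, B3LYP-D3(BJ)/def2-TZVP//B3LYP-D3(BJ)/def2-SVP moves the barrier, counted from the reactant at its lowest located minimum, by no more than 1.0 kcal/mol, in electronic energy in the gas phase: the two values count as about the same. With B3LYP-D3(BJ)/def2-SVP as the reference, ωB97X-D/def2-SVP//B3LYP-D3(BJ)/def2-SVP gives a barrier, counted from the reactant at its lowest located minimum, that is 9.0 kcal/mol higher, in electronic energy in the gas phase. Outside that comparison, ωB97M-V/def2-TZVP, which benchmarks usually find more accurate, gives this step a barrier of 47.7 kcal/mol on the same geometries.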